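A: The forecaster's first thought on seeing `CC(=O)[C@@H](C)C#N` and `CC=C=NC(C)=O` side by side was that the acetyl group walks from carbon to nitrogen. The labelled reaction is `C[C:8](=O)[C@@H:1](C)[C:3]#[N:4]>>C[C:8](=O)[N:4]=[C:3]=[CH:1]C`.

B: Read the bonds off for me, just from the drawings.

A: C8 is the carbonyl carbon. The C1-C8 bond breaks, and the N4-C8 bond forms. C1-C3 rises to a double bond, and C3-N4 drops to a double bond. C1, C3, N4 and C8 are the four reacting atoms, so the transition state closes a ring of four.

B: What did the forecaster make of that ring?

A: The forecaster reasoned that the cyano group would have to bend hard at C3 for C8 to reach N4. It expected this bending and the tight ring to be costly. The forecaster argued that an acyl group should migrate more readily than an alkyl group would. It thought the carbonyl pi system and the oxygen lone pairs could take part in the shift. The forecaster concluded that the barrier should be high among one-molecule rearrangements but still within their range.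

B: And where on the path did it place the saddle point?

A: The forecaster judged that the ketenimine product should lie above the cyano ketone in energy. From that it inferred that the transition state would be late. It expected the new bond to nitrogen to be fairly developed and the old bond to carbon to be substantially stretched.

B: Then geometry before energy. What are the reference lengths of the two bonds?

A: The calculation gives a C1-C8 distance of 1.56 Å at the reactant end of the path. For the other bond it gives an N4-C8 distance of 1.42 Å at the product end of the path.

B: And at the saddle point?

A: There the optimised structure has 2.00 Å for N4-C8 and 2.30 Å for C1-C8 at the transition state.

B: Lengths alone do not tell me how much bonding is left. What do the bond orders say, and how are they defined?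

A: On definitions, charges are IAO charges and bond orders are Wiberg bond orders in the IAO basis. The calculation gives a C1-C8 bond order of 0.26 at the transition state and an N4-C8 bond order of 0.32. The skeleton between them shows a C1-C3 bond order of 1.34 and a C3-N4 bond order of 2.25.

B: Expressed as progress?

A: C1-C8 stands at 75% of its change in bond order, while N4-C8 stands at 30% of its change in bond order. As for the sequence, along the path N4-C8 lags behind C1-C8. On the average of the pair, the two forming and breaking bonds have made 52% of their change in bond order on average at the transition state. The calculation also gives a synchronicity of 0.57 at the transition state, and the path runs in one stage.

B: Where does the charge go while the acetyl group is in transit?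

A: At the start the calculation finds C8 with a charge of 0.39 e at the reactant end of the path, C1 with a charge of -0.18 e and N4 with a charge of -0.23 e. At the saddle point it finds C8 with a charge of 0.47 e at the transition state, C1 with a charge of -0.28 e and N4 with a charge of -0.32 e.

B: Now the energies. State the convention.

A: For what comes next, energies are given in electronic energy at B3LYP-D3(BJ)/def2-SVP in the gas phase, unless something else is named, and a barrier is counted from the minimum at the reactant end of the path. The calculation gives a reaction energy of 16.8 kcal/mol in electronic energy between the minima at the two ends of the path at B3LYP-D3(BJ)/def2-SVP in the gas phase.

B: How high is the climb, and how does it look with other functionals?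

A: By the calculation, on this one geometry the barrier in electronic energy above the minimum at the reactant end of the path in the gas phase comes to 64.1 kcal/mol at M06-2X/def2-TZVP, 65.6 kcal/mol at ωB97M-V/def2-TZVP and 62.4 kcal/mol at B3LYP-D3(BJ)/def2-SVP.

B: Then go through the guesses one at a time. The bond to nitrogen?

A: On that length, the blind forecast of 1.80 Å for N4-C8 at the transition state came out 0.20 Å too short.

B: The bond to carbon?

A: There, the forecast of 2.10 Å for C1-C8 came out 0.20 Å too short.

B: The place of the saddle point on the path?

A: On that point, the blind forecast that the transition state would be late does not hold: the transition state is central.

B: And the barrier?

A: On the height, the blind forecast of 46.0 kcal/mol for the barrier in electronic energy above the minimum at the reactant end of the path at B3LYP-D3(BJ)/def2-SVP in the gas phase came out 16.4 kcal/mol too low.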